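`C[N+:9](=[CH2:4])[N-:2]C(=O)C(F)(F)F.CCOC(=O)[C:6]#[CH:8]`

Two new bonds have to be made in this step, C4-C6 and N2-C8: `C[N+:9](=[CH2:4])[N-:2]C(=O)C(F)(F)F.CCOC(=O)[C:6]#[CH:8]>>CCOC(=O)[C:6]1=[CH:8][N:2](C(=O)C(F)(F)F)[N:9](C)[CH2:4]1`. C4 is the methylene carbon of `[CH2:4]=[N+:9](C)[N-:2]C(=O)C(F)(F)F`. N2 carries the trifluoroacetyl group and the formal negative charge, and N9 carries the methyl group and the formal positive charge. In `[CH:8]#[C:6]C(=O)OCC`, C6 carries the ester group and C8 a hydrogen. C4-N9 drops to a single bond, and C6-C8, a triple bond on the left, stands as a double bond on the right. The step drawn here, read from left to right, is a 1,3-dipolar cycloaddition of an azomethine imine to an alkyne.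

What has to be known now is the energy between these structures. How high is the saddle point that separates the two molecules from the product? And when someone quotes that height, what exactly is being quoted: which kind of energy, counted from what? One saddle point can carry several numbers, all correct. Each of them has to be pinned down.

The convention comes ahead of any value: here the level is ωB97M-V/def2-TZVP//B3LYP-D3(BJ)/def2-SVP in the gas phase, energies are told in electronic energy and a barrier is measured from the separated molecules, save where something else is named. The calculation places the saddle point at a barrier of 7.7 kcal/mol at ωB97M-V/def2-TZVP//B3LYP-D3(BJ)/def2-SVP in the gas phase, in electronic energy, above the separated molecules. That figure leaves the nuclei motionless. What do their vibrations change? With zero-point energy included, the saddle point carries a barrier of 8.6 kcal/mol at ωB97M-V/def2-TZVP//B3LYP-D3(BJ)/def2-SVP in the gas phase, in electronic energy with zero-point energy, above the separated molecules.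

And the step to enthalpy? Here the saddle point stands at a barrier of 8.4 kcal/mol at ωB97M-V/def2-TZVP//B3LYP-D3(BJ)/def2-SVP in the gas phase, in enthalpy, above the separated molecules. At B3LYP-D3(BJ)/def2-SVP in the gas phase, enthalpy in place of electronic energy moves the barrier, counted from the separated molecules, by 0.7 kcal/mol: the two values count as about the same.

Free energy is the next question, and it comes in several versions. The harmonic treatment yields a barrier of 21.2 kcal/mol at ωB97M-V/def2-TZVP//B3LYP-D3(BJ)/def2-SVP in the gas phase, in free energy (harmonic, 1 atm), above the separated molecules. At B3LYP-D3(BJ)/def2-SVP in the gas phase, free energy (harmonic, 1 atm) in place of electronic energy raises the barrier, counted from the separated molecules, by 13.5 kcal/mol.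

How does that figure depend on the handling of the softest vibrations? The treatment of low modes after Grimme gives each vibration an entropy between that of a harmonic oscillator and that of a free rotor, the softer vibration lying closer to the rotor, while zero-point energy and enthalpy stay harmonic. With those low modes, the figure is a barrier of 22.5 kcal/mol at ωB97M-V/def2-TZVP//B3LYP-D3(BJ)/def2-SVP in the gas phase, in free energy (low modes after Grimme, 1 atm), above the separated molecules. At B3LYP-D3(BJ)/def2-SVP in the gas phase, free energy (low modes after Grimme, 1 atm) in place of electronic energy raises the barrier, counted from the separated molecules, by 14.8 kcal/mol.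

One choice is still open: the standard state. Changing it, the harmonic version comes out as a barrier of 19.3 kcal/mol at ωB97M-V/def2-TZVP//B3LYP-D3(BJ)/def2-SVP in the gas phase, in free energy (harmonic, 1 M), above the separated molecules. The low-mode version then stands at a barrier of 20.6 kcal/mol at ωB97M-V/def2-TZVP//B3LYP-D3(BJ)/def2-SVP in the gas phase, in free energy (low modes after Grimme, 1 M), above the separated molecules.

Where does the step lead, once the saddle point is passed? The step shows a reaction energy of -60.1 kcal/mol at ωB97M-V/def2-TZVP//B3LYP-D3(BJ)/def2-SVP in the gas phase, in electronic energy, between the minima at the two ends of the path. The calculation gives a reaction energy of -60.6 kcal/mol at B3LYP-D3(BJ)/def2-SVP in the gas phase, in electronic energy, between the minima at the two ends of the path.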